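`Cc1ccc([C:8]2=[CH:3][CH2:5]C[CH2:6]2)cc1`

H5-H6, H5-C5 and C6-H6 are the bonds to track in this step, one to make and two to break: `Cc1ccc([C:8]2=[CH:3][CH2:5]C[CH2:6]2)cc1>>Cc1ccc([C:8]2=[CH:6]C[CH:5]=[CH:3]2)cc1.[H][H]`. The step drawn here, read from left to right, is a loss of dihydrogen from a five-membered ring (a 1,4-elimination across the ring). On the left stands one molecule, `Cc1ccc([C:8]2=[CH:3][CH2:5]C[CH2:6]2)cc1`, a cyclopentene with a para-tolyl group; C3-C8 is its ring double bond. On the right stand two molecules, the cyclopentadiene `Cc1ccc([C:8]2=[CH:6]C[CH:5]=[CH:3]2)cc1` and dihydrogen `[H][H]`. New on the product side is H5-H6, a bond between two hydrogens that start on different ring carbons. Gone are H5-C5 and C6-H6. Both C5 and C6 are methylene carbons in the reactant, with two hydrogens each, and each is a ring carbon with one hydrogen in the diene. Counted through C3 and C8, C5 and C6 are the two ends of a chain of four carbons. Along that chain the drawing redistributes the double bonds: C5-C3 rises to a double bond, C8-C6 rises to a double bond, and C3-C8 drops to a single bond. In the diene, C3-C8 is the single bond between the two double bonds. C8 bears the para-tolyl group and no hydrogen, which puts the aryl ring on the new double bond C8-C6. The class is one in which one molecule becomes two; a reaction energy here is the product side's energy less the reactant side's, taken between the separate, relaxed molecules of the two sides; the geometries, the harmonic frequencies and the energies all come from one level, B3LYP-D3(BJ)/def2-SVP in the gas phase. This step has an electronic reaction energy of 33.3 kcal/mol; with zero-point energy it stands at 24.3 kcal/mol: a correction of -9.0 kcal/mol. The correction is a change in zero-point energy, the energy that every vibration keeps even at absolute zero: one molecule ends as two, so some vibrations have turned into free motion, and the product side holds less zero-point energy. Over 8,144 computed steps of every class in which one molecule becomes two (up to 24 non-hydrogen atoms), the corrections have their median at -3.8 kcal/mol; -5.0 kcal/mol to -2.4 kcal/mol holds four in five; a step of an unknown class can go by this: take 3.8 kcal/mol off its electronic reaction energy, give or take 1.4 kcal/mol. Set apart as this class, 210 counted steps show a median correction of -7.7 kcal/mol, with -8.9 kcal/mol to -7.6 kcal/mol for four in five; the step told here stands under that range. To estimate the reaction energy with zero-point energy of a further step of this class, take 7.7 kcal/mol off its electronic reaction energy and allow 1.2 kcal/mol, that range's farthest reach from its median; the margins told here describe the correction's spread, not the reaction energy's accuracy. Here the rule by the count of molecules yields 29.5 kcal/mol and the calculation 24.3 kcal/mol: a gap of 5.2 kcal/mol, outside that rule's margin of 1.4 kcal/mol. With the class known, 33.3 kcal/mol less 7.7 kcal/mol comes to 25.6 kcal/mol, which leaves 1.3 kcal/mol to the computed 24.3 kcal/mol, outside the class's margin of 1.2 kcal/mol; the nearer estimate is the class's.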